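Which bonds have to be made and broken? Read them off the reaction `Cl[B-:9](Cl)([CH2:3][CH:1]=[CH2:5])[N+:8](C1OCCO1)=[CH2:2]>>Cl[B:9](Cl)[N:8](C1OCCO1)[CH2:2][CH2:5][CH:1]=[CH2:3]`: C5-C2 has to form and C3-B9 has to break. The step drawn here, read from left to right, is a transfer of the allyl group from boron to the imine carbon within the adduct of an allylborane with an imine, over a ring of six, giving an aminoborane. What does the reactant hold? Boron B9 carries a formal negative charge and bears two chlorines, N8 and the methylene end C3 of the allyl group. Nitrogen N8 carries a formal positive charge, stands double-bonded to the methylene carbon C2, and bears a five-membered ring with two oxygens, joined through the carbon between those oxygens. In the allyl group, C1 has a single bond to C3 and a double bond to the terminal carbon C5. What becomes of the double bonds? C5-C1 drops to a single bond, C1-C3 rises to a double bond, and N8-C2 drops to a single bond. What is new in the product? Nitrogen N8 now bears a chain of four carbons with a terminal double bond, and both B9 and N8 are formally neutral. At the saddle point, the reacting atoms lie as a boat. Barriers from the reactant at its lowest located minimum, in electronic energy, in the gas phase, on geometries optimised at B3LYP-D3(BJ)/def2-SVP. +1.6 kcal/mol: by so much this step's barrier moves from B3LYP-D3(BJ)/def2-SVP, 10.7 kcal/mol, to B3LYP-D3(BJ)/def2-TZVP, 12.3 kcal/mol. Computed alike, 192 steps of its class show a median move of +1.4 kcal/mol; eight of ten of those steps lie between +1.0 kcal/mol and +1.9 kcal/mol: this step lies inside that span. To estimate the barrier at B3LYP-D3(BJ)/def2-TZVP of a next step computed alike, take its barrier at B3LYP-D3(BJ)/def2-SVP, add the median of the class and keep 0.5 kcal/mol as allowance; eight of ten or more of the counted steps lay inside. Left as it stands, this step's 10.7 kcal/mol at B3LYP-D3(BJ)/def2-SVP lies 1.6 kcal/mol from its barrier at B3LYP-D3(BJ)/def2-TZVP; counting the median in, the sum is 12.1 kcal/mol, the distance 0.2 kcal/mol: within the allowance. This step is one of the 192 steps counted.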